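Across `C[C:9](C)(/[CH:8]=[CH:4]/Br)[S:3][C:5]#[N:7]>>C[C:9](C)=[CH:8][C@@H:4](Br)[N:7]=[C:5]=[S:3]`, the bonds to be made and broken are N7-C4, which forms, and S3-C9, which breaks. In the reactant, S3 links the cyano carbon C5 to C9, a carbon that bears two methyl groups and C8. C8 is doubly bonded to C4, the carbon with the bromine. In the product, N7 stands on C4, which keeps its bromine, and C9, with its two methyl groups, is doubly bonded to C8. C5-S3 rises to a double bond. C9-C8 rises to a double bond as well. C8-C4 drops to a single bond, and N7-C5 is drawn triple on the left and double on the right.

The step drawn here, read from left to right, is a [3,3]-sigmatropic rearrangement of an allylic cyanate or thiocyanate to an isocyanate or isothiocyanate.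

At the saddle point the reacting atoms form a ring of six atoms, running S3, C5, N7, C4, C8, C9. The saddle point and the minima on both sides were optimised at B3LYP-D3(BJ)/def2-SVP, and every other level in this discussion is a single point on those structures. What stays open concerns the numbers attached to this one saddle point. How high is the barrier at each level? How far apart do the levels put it? And what reaction energy belongs to each level? As the convention for what comes, the level is B3LYP-D3(BJ)/def2-SVP in the gas phase, the energies are given in electronic energy and a barrier is counted from the reactant at its lowest located minimum, unless something else is named.

The shifts come ahead of the barriers themselves, one level at a time. The first single point is B3LYP/6-31G(d). In electronic energy in the gas phase, the change from B3LYP-D3(BJ)/def2-SVP to B3LYP/6-31G(d)//B3LYP-D3(BJ)/def2-SVP moves the barrier, counted from the reactant at its lowest located minimum, by 0.7 kcal/mol: the two values count as about the same. The same basis set stays in the next single point, B3LYP-D3(BJ)/6-31G(d). In electronic energy in the gas phase, the change from B3LYP-D3(BJ)/def2-SVP to B3LYP-D3(BJ)/6-31G(d)//B3LYP-D3(BJ)/def2-SVP moves the barrier, counted from the reactant at its lowest located minimum, by 0.6 kcal/mol: the two values count as about the same. The third single point brings in another functional, at M06-2X/6-31G(d). In electronic energy in the gas phase, the change from B3LYP-D3(BJ)/def2-SVP to M06-2X/6-31G(d)//B3LYP-D3(BJ)/def2-SVP raises the barrier, counted from the reactant at its lowest located minimum, by 8.3 kcal/mol.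

Now the barriers, in the same order of levels. The geometry's own level opens with a barrier of 16.7 kcal/mol at B3LYP-D3(BJ)/def2-SVP in the gas phase, in electronic energy, above the reactant at its lowest located minimum. The first single point gives a barrier of 17.4 kcal/mol at B3LYP/6-31G(d)//B3LYP-D3(BJ)/def2-SVP in the gas phase, in electronic energy, above the reactant at its lowest located minimum. For the second single point, the calculation has a barrier of 16.1 kcal/mol at B3LYP-D3(BJ)/6-31G(d)//B3LYP-D3(BJ)/def2-SVP in the gas phase, in electronic energy, above the reactant at its lowest located minimum. The third single point carries a barrier of 25.0 kcal/mol at M06-2X/6-31G(d)//B3LYP-D3(BJ)/def2-SVP in the gas phase, in electronic energy, above the reactant at its lowest located minimum.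

Then the other end of the path: the product set against the reactant, with N7-C4 made and S3-C9 broken. The geometry's own level assigns the step a -14.4 kcal/mol reaction energy at B3LYP-D3(BJ)/def2-SVP in the gas phase, in electronic energy, between the reactant and the product, each at its lowest located minimum. The first single point returns a -15.8 kcal/mol reaction energy at B3LYP/6-31G(d)//B3LYP-D3(BJ)/def2-SVP in the gas phase, in electronic energy, between the reactant and the product, each at its lowest located minimum. The second single point comes with a -12.7 kcal/mol reaction energy at B3LYP-D3(BJ)/6-31G(d)//B3LYP-D3(BJ)/def2-SVP in the gas phase, in electronic energy, between the reactant and the product, each at its lowest located minimum. The third single point closes the series with a -7.7 kcal/mol reaction energy at M06-2X/6-31G(d)//B3LYP-D3(BJ)/def2-SVP in the gas phase, in electronic energy, between the reactant and the product, each at its lowest located minimum.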